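The question is how high the barrier of this step stands, how long the two changing bonds are at the transition state, and where that transition state lies along the path. The forecaster could see the structures, the bonds that change, the level and the medium; it could see no number of the calculation. The step as drawn is `CC(=O)OCC[S:5]C.CC(=O)[CH2:4][Br:7]>>CC(=O)OCC[S@@+:5](C)[CH2:4]C(C)=O.[Br-:7]`. The step drawn here, read from left to right, is a bimolecular alkylation of a sulfide by an alkyl halide to a sulfonium salt. Partner A is `C[S:5]CCOC(C)=O`, which bears S5, and partner B is `CC(=O)[CH2:4][Br:7]`, which bears C4 and Br7. S5 carries a methyl group and a two-carbon chain that ends at the ester group. C4 carries Br7 and stands next to a ketone carbonyl carbon. S5-C4 forms and C4-Br7 breaks.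

From these structures the forecaster reasoned that sulfur would be a soft, polarizable nucleophile and that bromide would be a good leaving group. It reasoned that the carbonyl group beside C4 would stabilise the transition state through conjugation. The forecaster thought the remote ester group would weaken the nucleophilicity of S5 slightly. The forecaster expected a barrier somewhat below that of an unactivated alkyl bromide. For the geometry, the forecaster assumed that charge separation would push the transition state toward the product side. It thought that the carbonyl activation and the good leaving group would soften this shift. It expected both bonds to be elongated by comparable fractions. The forecaster judged that the position should be central.

Now to the calculation, beginning with the geometry. In the calculation the path has a single stage, and the saddle point carries a single imaginary frequency of 389i cm-1. The optimised structure has an angle S5-C4-Br7 of 174° at the transition state.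

The breaking bond comes next, and the path opens with a C4-Br7 distance of 1.98 Å at the reactant end of the path. The saddle point shows a C4-Br7 distance of 2.49 Å at the transition state. The forecast of 2.45 Å for C4-Br7 came out 0.04 Å too short, which counts as a hit.

The new bond is best read from the other end of the path, which has an S5-C4 distance of 1.84 Å at the product end of the path. The saddle point has an S5-C4 distance of 2.43 Å at the transition state. For the forming bond, the forecast of 2.40 Å for S5-C4 came out 0.03 Å too short, which counts as a hit.

Lengths alone leave open how far each bond has changed, and for that measure by bond order is meant the Wiberg bond order in the IAO basis, by charge the IAO charge. The saddle point holds an S5-C4 bond order of 0.40 at the transition state and a C4-Br7 bond order of 0.44. S5-C4 has made 42% of its change in bond order, and C4-Br7 has made 54% of its change in bond order. On average the two forming and breaking bonds stand at 48% of their change in bond order, and the calculation adds a synchronicity of 0.87 at the transition state. As to the position of the transition state, the blind forecast that the transition state would be central holds: this is a central transition state.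

The electrons can be followed between the two partners. Partner A has given up 0.40 e of charge at the transition state, and partner B has taken up 0.40 e of charge at the transition state. The leaving atom Br7 starts with a charge of -0.08 e on Br7 at the reactant end of the path and then carries a charge of -0.55 e on Br7 at the transition state. Turning to the separated partners and their frontier orbitals, the gap from the HOMO of partner B to the LUMO of partner A at B3LYP-D3(BJ)/ma-def2-SVP (with p functions on hydrogen), 7.2 eV, is larger than the gap from the HOMO of partner A to the LUMO of partner B at B3LYP-D3(BJ)/ma-def2-SVP (with p functions on hydrogen), 4.4 eV.

Energies come in next, and for them barriers are counted from the separated molecules; unless something else is named they are given in electronic energy, in a conductor-like polarizable continuum model of acetonitrile, at B3LYP-D3(BJ)/ma-def2-SVP (with p functions on hydrogen); the geometries were optimised in that medium too. The cost of reaching the saddle point can be split by partner: the electronic distortion energy of partner B at B3LYP-D3(BJ)/ma-def2-SVP (with p functions on hydrogen) in a conductor-like polarizable continuum model of acetonitrile, 22.7 kcal/mol, is larger than that of partner A, 3.8 kcal/mol. Against that cost stands an electronic interaction energy of -18.8 kcal/mol between the two distorted partners at the transition state at B3LYP-D3(BJ)/ma-def2-SVP (with p functions on hydrogen) in a conductor-like polarizable continuum model of acetonitrile. Between the two ends of the step the calculation has a reaction energy in electronic energy between the separate, relaxed molecules of the two sides at B3LYP-D3(BJ)/ma-def2-SVP (with p functions on hydrogen) in a conductor-like polarizable continuum model of acetonitrile that comes to -8.0 kcal/mol. For the medium, going from the gas phase to a conductor-like polarizable continuum model of acetonitrile at B3LYP-D3(BJ)/ma-def2-SVP (with p functions on hydrogen), both on the geometries optimised in a conductor-like polarizable continuum model of acetonitrile, in electronic energy, lowers the barrier, counted from the separated molecules, by 7.0 kcal/mol.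

That leaves the barrier itself, taken at several levels on the same geometries. One treatment reaches a 15.0 kcal/mol barrier in electronic energy above the separated molecules at ωB97M-V/def2-TZVP//B3LYP-D3(BJ)/ma-def2-SVP (with p functions on hydrogen) in a conductor-like polarizable continuum model of acetonitrile. A second arrives at a 14.3 kcal/mol barrier in electronic energy above the separated molecules at M06-2X/def2-TZVP//B3LYP-D3(BJ)/ma-def2-SVP (with p functions on hydrogen) in a conductor-like polarizable continuum model of acetonitrile. A third comes to an 8.2 kcal/mol barrier in electronic energy above the separated molecules at B3LYP-D3(BJ)/def2-TZVP//B3LYP-D3(BJ)/ma-def2-SVP (with p functions on hydrogen) in a conductor-like polarizable continuum model of acetonitrile. The level of the optimised geometries gives a 7.6 kcal/mol barrier in electronic energy above the separated molecules at B3LYP-D3(BJ)/ma-def2-SVP (with p functions on hydrogen) in a conductor-like polarizable continuum model of acetonitrile. The blind forecast of 18.0 kcal/mol for the barrier in electronic energy above the separated molecules at B3LYP-D3(BJ)/ma-def2-SVP (with p functions on hydrogen) in a conductor-like polarizable continuum model of acetonitrile came out 10.4 kcal/mol too high.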